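`O=c1o[cH:5][c:8](C(F)(F)F)[cH:4][cH:6]1.[CH:2]#[CH:3]>>O=C1O[C@@H:5]2[C:8](C(F)(F)F)=[CH:4][C@H:6]1[CH:2]=[CH:3]2`

`O=c1o[cH:5][c:8](C(F)(F)F)[cH:4][cH:6]1.c1coc([C:2]#[CH:3])n1>>O=C1O[C@H:5]2[C:8](C(F)(F)F)=[CH:4][C@@H:6]1[C:2](c1ncco1)=[CH:3]2`

Each of the two reactions drawn here, read from left to right, is a Diels-Alder reaction of a 2-pyrone with an alkyne.

The single change between the two structures is the group on C2 of the alkyne: a hydrogen atom in the hydrogen member, an oxazol-2-yl ring in the oxazol-2-yl member. The alkyne of the hydrogen member is ethyne itself. That of the oxazol-2-yl member is a terminal alkyne, joined through C2 to the ring carbon that stands between the oxygen and the nitrogen of the oxazole. The other partner is one and the same molecule in both members, a pyrone bearing a trifluoromethyl group. In its ring, C5 is bonded to the ring oxygen, C6 to the carbonyl carbon, and the trifluoromethyl group sits on C8, between C5 and C4. In both reactions two bonds form, C6-C2 and C5-C3, and no bond breaks as drawn. The oxazol-2-yl group stands directly on a reacting atom: C2 is one end of the new bond C6-C2. C3 bears a hydrogen atom in both members. In the pyrone ring, C4-C8 rises to a double bond, while C6-C4 and C8-C5 each drop to a single bond. The triple bond C2-C3 of the alkyne appears as a double bond in the product. Each product is a bicyclic lactone. C5 and C6 are its bridgeheads, joined by three bridges: the lactone unit of ring oxygen and carbonyl carbon, the double bond C4-C8 with the trifluoromethyl group on C8, and the double bond C2-C3, which in the oxazol-2-yl member has the oxazole ring on C2.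

Which barrier is the lower is said only for gaps over 1.0 kcal/mol; both members' barriers are counted from the separated molecules; the barriers are told in electronic energy, all of them at B3LYP-D3(BJ)/def2-SVP; both media are asked on one set of geometries, optimised in the gas phase. The barriers in the gas phase are 18.4 kcal/mol for the hydrogen member and 15.7 kcal/mol for the oxazol-2-yl member; between the two lies a gap of 2.7 kcal/mol, the oxazol-2-yl member being the lower. In a conductor-like polarizable continuum model of acetonitrile one finds a barrier of 19.1 kcal/mol for the hydrogen member and of 17.6 kcal/mol for the oxazol-2-yl member; between the two lies a gap of 1.5 kcal/mol, the oxazol-2-yl member being the lower. Going from the gas phase to the conductor-like model of acetonitrile, the barrier of the hydrogen member moves by +0.7 kcal/mol, that of the oxazol-2-yl member by +1.9 kcal/mol; with its sign, as the oxazol-2-yl member's barrier less the hydrogen member's, the gap reads -2.7 kcal/mol and then -1.5 kcal/mol: a move of 1.2 kcal/mol. Across 533 counted pairs of 315 reactions in this class, the sizes of the moves have these medians: 1.2 kcal/mol for a barrier, 0.5 kcal/mol for a gap; for eight of ten gaps the move is 0.9 kcal/mol or less; counted over the 344 pairs whose gap is called in the gas phase: the same order in the conductor-like model of acetonitrile in 308, the other order in none, too close to call in 36; this pair is one of those counted. When a further pair of the class is taken up, the estimate of the gap in the conductor-like model of acetonitrile is the gap in the gas phase, to within 0.9 kcal/mol in eight cases of ten; a single barrier is another matter: its median move, 1.2 kcal/mol, is at least twice the gap's, 0.5 kcal/mol; what is counted is how the change of medium carries through a pair, not the error of the continuum model. Worked on this pair: a move of 1.2 kcal/mol, beyond the 0.9 kcal/mol that eight of ten keep; the order of the two holds, with the oxazol-2-yl member the lower in the gas phase as in the conductor-like model of acetonitrile.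

How often such an estimate holds was counted on some computed cases of the class; for further cases it may hold less often.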